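`CCOC(=O)[C:7]1([S@@:8](C)=[O:3])CC[CH2:9]1>>CCOC(=O)[C:7]1=[CH:9]CC1.C[S:8][OH:3]`

`C[S@@:8](=[O:3])[C:7]1(c2c(F)c(F)c(F)c(F)c2F)CC[CH2:9]1>>C[S:8][OH:3].Fc1c(F)c(F)c([C:7]2=[CH:9]CC2)c(F)c1F`

The two reactions drawn here belong to one class: read from left to right, each is a sulfoxide syn elimination.

What stays the same in the ethoxycarbonyl member and the pentafluorophenyl member is the core of the molecule: a cyclobutane with a methyl sulfoxide on it. The ring holds four carbon atoms. In both, ring carbon C7 carries the sulfur S8, and S8 carries a methyl group and the oxygen O3. C9 is the ring carbon right next to C7, a methylene carbon, and H9 is one of its two hydrogens.

The bond changes are also the same in both reactions. The O3-H9 bond forms, the C9-H9 bond breaks, the C7-S8 bond breaks, S8-O3 drops to a single bond, and C9-C7 rises to a double bond.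

The one group that differs sits directly on C7, a reacting atom. In the ethoxycarbonyl member, C7 bears an ethyl ester, joined through its carbonyl carbon. In the pentafluorophenyl member, C7 bears a benzene ring with fluorine on five of its carbons, joined through the sixth.

Each reaction gives two products. One is a cyclobutene that still bears the ester or the fluorinated ring on C7. The other, common to both, is methanesulfenic acid, in which S8 keeps its methyl group and stays bonded to O3, and O3 now bears the former H9.

Gaps of 1.0 kcal/mol or less are left uncalled; the level and the medium stay the same throughout: B3LYP-D3(BJ)/def2-SVP, in the gas phase; for either member a barrier is the height above the reactant at its lowest located minimum; no structure is optimised anew for the other kind of energy: geometries and harmonic frequencies are those of B3LYP-D3(BJ)/def2-SVP; the zero-point-corrected energy is the electronic energy plus the zero-point energy of the harmonic vibrations.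

In electronic energy the calculation gives 25.0 kcal/mol for the ethoxycarbonyl member and 23.5 kcal/mol for the pentafluorophenyl member: the two lie 1.5 kcal/mol apart, and the pentafluorophenyl member has the lower barrier.

For the ethoxycarbonyl member the barrier in the zero-point-corrected energy is 20.9 kcal/mol, for the pentafluorophenyl member it is 19.3 kcal/mol: the pentafluorophenyl member has the lower barrier, by 1.6 kcal/mol.

From electronic energy to the zero-point-corrected energy the ethoxycarbonyl member's barrier moves by -4.1 kcal/mol and the pentafluorophenyl member's by -4.2 kcal/mol; the pentafluorophenyl member's barrier less the ethoxycarbonyl member's makes a gap of -1.5 kcal/mol before the change and of -1.6 kcal/mol after, a move of 0.1 kcal/mol.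

For the 71 pairs counted in this class, which 85 reactions make up, the same change of the kind of energy moves a barrier by 4.0 kcal/mol in the median and a pair's gap by 0.1 kcal/mol, sizes without sign; eight of ten gaps move by 0.3 kcal/mol or less; the order that is called in electronic energy, in 41 pairs, stands in the zero-point-corrected energy in 37, is turned round in none and is too close to call in 4; this pair is one of those counted.

As for a further pair of this class, the gap in electronic energy carries over to the zero-point-corrected energy as it is, within 0.3 kcal/mol in eight cases of ten; against a gap's 0.1 kcal/mol, a barrier's own median move is 4.0 kcal/mol: twice as much or more; these numbers leave aside how near the harmonic treatment comes to the truth.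

Worked on this pair: a move of 0.1 kcal/mol, within the allowance of 0.3 kcal/mol; the pair's order holds: the pentafluorophenyl member has the lower barrier in electronic energy and in the zero-point-corrected energy.

How often such an estimate holds was counted on some computed cases of the class; for further cases it may hold less often.

Outside that comparison, on the same geometries, the more reliable ωB97M-V/def2-TZVP gives electronic barriers of 39.0 kcal/mol for the ethoxycarbonyl member and 38.0 kcal/mol for the pentafluorophenyl member.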